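The reactant `C[C:2]([O:7][C@H:4](C1CC1)[CH:3]=[CH2:9])=[CH2:6]` is an ether: one oxygen joins an isopropenyl group to a carbon that also carries a cyclopropyl ring and a vinyl group. The product `C[C:2](=[O:7])[CH2:6][CH2:9]/[CH:3]=[CH:4]/C1CC1` is a methyl ketone with a two-carbon chain running to a disubstituted alkene that holds the cyclopropyl ring. One bond forms, C6-C9, between the two methylene ends. One bond breaks, O7-C4, the link from oxygen to the ring-bearing carbon.

Reactant end of the path, transition state, product end: in that order, the labelled atoms' IAO charges, at B3LYP-D3(BJ)/def2-SVP, in e: C6 -0.41, -0.35, -0.29; C2 0.22, 0.28, 0.39; O7 -0.34, -0.47, -0.41; C4 0.10, 0.03, -0.14; C3 -0.13, -0.17, -0.16; C9 -0.29, -0.22, -0.23. O7 is the ether oxygen of the reactant and the carbonyl oxygen of the product, with the methyl-bearing carbon as its lasting neighbour; on the way to the transition state O7 has become more negative by 0.13 e: the largest such shift among the labelled atoms. By the transition state about half of the shift in charge on the labelled atoms has taken place.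

The Wiberg bond orders (IAO basis, at B3LYP-D3(BJ)/def2-SVP) of the bonds that change, again at the reactant end of the path, the transition state and the product end: C6-C9 0.00, 0.25, 1.00; O7-C4 0.92, 0.37, 0.00; C2-O7 1.06, 1.36, 1.87; C4-C3 1.00, 1.33, 1.88; C6-C2 1.81, 1.51, 0.98; C3-C9 1.97, 1.60, 1.03. O7-C4 ties the oxygen to the carbon next to the cyclopropyl ring, and C6-C9 joins the methylene end of the isopropenyl group to that of the vinyl group; the calculation finds that among the bonds that form or break the one furthest along at the transition state is O7-C4, which breaks, at 60% of its change in bond order; the one least far along is C6-C9, which forms, at 25%. C6-C9 and O7-C4 make up 52% and 48% of the stretching of the two forming and breaking bonds in the transition state's imaginary mode (346i cm-1): about even shares. Added up over the changing bonds that end at one atom, the Wiberg orders at the reactant end of the path, at the transition state and at the product end come to: O7 (O7-C4 and C2-O7): 1.98, 1.73, 1.87, lowest at the transition state. The reacting atoms form a ring of six atoms at the transition state, a boat, and reaching it from the ether costs a 32.9 kcal/mol barrier in electronic energy above the reactant at its lowest located minimum at ωB97M-V/def2-TZVP//B3LYP-D3(BJ)/def2-SVP in the gas phase.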